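All four paths start from the same two molecules, the dipole `C1CC1[N+:4](=[CH2:3])[O-:1]` and the imine `C[N:9]=[CH2:8]`. In all four, the chain of C3, N4 and O1 in the dipole adds across the double bond of the imine, two new bonds form, and a ring of five atoms closes. The three-membered ring on N4 stays as drawn, and so does the methyl group on N9. C3-N4 and C8-N9 each drop to a single bond on every path.

The fork lies in how the imine lines up. One way round gives the carbon to dipole oxygen paths: `C1CC1[N+:4](=[CH2:3])[O-:1].C[N:9]=[CH2:8]>>C[N:9]1[CH2:3][N:4](C2CC2)[O:1][CH2:8]1`. Here C3-N9 and O1-C8 form, and the product is `C[N:9]1[CH2:8][O:1][N:4](C2CC2)[CH2:3]1`, with O1 between N4 and C8. The other way round gives the carbon to dipole carbon paths: `C1CC1[N+:4](=[CH2:3])[O-:1].C[N:9]=[CH2:8]>>C[N:9]1[O:1][N:4](C2CC2)[CH2:3][CH2:8]1`. Here C3-C8 and O1-N9 form, and the product is `C[N:9]1[CH2:8][CH2:3][N:4](C2CC2)[O:1]1`, with O1 between N4 and N9. For the exo carbon to dipole carbon path and for the endo carbon to dipole carbon path alike: this way round is one of two ways in which these two partners could add; calculation alone does not settle which way such partners take in an experiment. Each way round comes in two forms, endo and exo. On an endo path the methyl group on N9 points to the side of N4, and on an exo path it points away from N4.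

That gives four transition states to compare. How far have the two new bonds come at each one? How high is each barrier above the starting molecules? And what goes with the barrier across the four?

Start with the new bonds. The charges are IAO charges and the bond orders are of Wiberg's kind, in the IAO basis, at B3LYP-D3(BJ)/def2-SVP. Take the dipole oxygen paths. C3-N9 stands at 46% of its change in bond order at the transition state of the endo carbon to dipole oxygen path, and O1-C8 stands at 32% of its change in bond order. Turning to the exo form, C3-N9 stands at 42% of its change in bond order at the transition state of the exo carbon to dipole oxygen path, and O1-C8 stands at 44% of its change in bond order. The dipole carbon paths have a different pair of new bonds to follow. For the endo form, C3-C8 stands at 58% of its change in bond order at the transition state of the endo carbon to dipole carbon path, and O1-N9 stands at 34% of its change in bond order. For the exo form, C3-C8 stands at 58% of its change in bond order at the transition state of the exo carbon to dipole carbon path, and O1-N9 stands at 35% of its change in bond order.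

Next, the energies. Barriers are counted from the separated molecules; unless something else is named they are given in electronic energy, in the gas phase, at ωB97M-V/def2-TZVP//B3LYP-D3(BJ)/def2-SVP. Across the fork, in rising order of the barrier in electronic energy above the separated molecules at ωB97M-V/def2-TZVP//B3LYP-D3(BJ)/def2-SVP in the gas phase: the endo carbon to dipole oxygen path, 10.9 kcal/mol; the exo carbon to dipole oxygen path, 14.8 kcal/mol; the exo carbon to dipole carbon path, 19.5 kcal/mol; the endo carbon to dipole carbon path, 27.3 kcal/mol. Within the dipole oxygen pair, the endo and exo forms share a product and a set of new bonds. The barrier in electronic energy above the separated molecules at ωB97M-V/def2-TZVP//B3LYP-D3(BJ)/def2-SVP in the gas phase of the endo carbon to dipole oxygen path lies 3.9 kcal/mol below that of the exo carbon to dipole oxygen path. In the calculation, the endo carbon to dipole oxygen path is favoured over the exo carbon to dipole oxygen path, of the paths computed.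

What sets the transition states apart? How do the two new bonds stand against each other? At the transition state of the exo carbon to dipole oxygen path, O1-C8 and C3-N9 are about equally far along. On the dipole carbon paths, C3-C8 is further along than O1-N9 at the transition state of the endo carbon to dipole carbon path, and C3-C8 is further along than O1-N9 at the transition state of the exo carbon to dipole carbon path. Where on the way to the product does each transition state stand? The transition state of the endo carbon to dipole oxygen path is early, and the transition state of the exo carbon to dipole oxygen path is central. The transition state of the endo carbon to dipole carbon path is central, and the transition state of the exo carbon to dipole carbon path is central.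

The charges on the two ends of the dipole come next. Start at the carbon end. In rising order of the charge on C3 at the transition state: the endo carbon to dipole carbon path, -0.19 e, and the exo carbon to dipole carbon path, -0.18 e, about the same; the exo carbon to dipole oxygen path, -0.12 e, and the endo carbon to dipole oxygen path, -0.10 e, about the same. Then the oxygen end. In rising order of the charge on O1 at the transition state: the endo carbon to dipole oxygen path, -0.50 e; the exo carbon to dipole oxygen path, -0.44 e; the exo carbon to dipole carbon path, -0.39 e, and the endo carbon to dipole carbon path, -0.38 e, about the same. Does the charge on O1 at the transition state go along with the barrier here?
Among the four paths, in every pair that differs in both, the lower barrier in electronic energy above the separated molecules at ωB97M-V/def2-TZVP//B3LYP-D3(BJ)/def2-SVP in the gas phase goes with the more negative charge on O1 at the transition state; in one further pair the barrier differs though that charge does not.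
Now the two products. In rising order of the reaction energy in electronic energy between the separate, relaxed molecules of the two sides at ωB97M-V/def2-TZVP//B3LYP-D3(BJ)/def2-SVP in the gas phase: the endo carbon to dipole oxygen path, -26.6 kcal/mol, and the exo carbon to dipole oxygen path, -26.6 kcal/mol, about the same; the endo carbon to dipole carbon path, -1.9 kcal/mol, and the exo carbon to dipole carbon path, -1.9 kcal/mol, about the same. Does the reaction energy go along with the barrier here?
Among the four paths, in every pair that differs in both, the lower barrier in electronic energy above the separated molecules at ωB97M-V/def2-TZVP//B3LYP-D3(BJ)/def2-SVP in the gas phase goes with the lower reaction energy between the separate, relaxed molecules of the two sides; in two further pairs the barrier differs though the reaction energy does not.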